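`C[C:6]1=[C:10](Br)[C@@H:1]2[O:4][C:3](=O)[C@@:8]1(Cl)[CH:2]=[CH:7]2`

Bonds to track, straight off: C8-C3 and C1-O4 in `C[C:6]1=[C:10](Br)[C@@H:1]2[O:4][C:3](=O)[C@@:8]1(Cl)[CH:2]=[CH:7]2>>O=[C:3]=[O:4].C[c:6]1[c:8](Cl)[cH:2][cH:7][cH:1][c:10]1Br`.

As drawn, from left to right, this step is a retro-Diels-Alder loss of carbon dioxide from the bicyclic adduct of a 2-pyrone and an alkyne.

Left side first. The reactant is one bicycle with C1 and C8 as its bridgeheads, and three two-atom bridges run between them: C10 and C6, C7 and C2, O4 and C3. That makes three six-membered rings. C8 carries a chlorine, C1 a hydrogen. C6 holds a methyl group and C10 a bromine, with a double bond C6-C10; C2-C7 is the other carbon-carbon double bond. C3 is the carbonyl carbon of the lactone bridge.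

C8-C3 and C1-O4 both break. O4-C3 rises to a double bond, and one product is carbon dioxide: C3 flanked by O4 and the carbonyl oxygen. No new bond joins atoms that were apart. The other product is a benzene ring made of C1, C10, C6, C8, C2 and C7. C8-C2, C8-C6, C7-C1 and C1-C10 are drawn single in the reactant, C6-C10 and C2-C7 double, and in the product all six are ring bonds of one kind. The methyl group on C6 stands between the chlorine on C8 and the bromine on C10.

The energies are electronic, in the gas phase; a reaction energy is the difference between the separate, relaxed molecules of the two sides; only the level of the energy changes: the geometries are those of B3LYP-D3(BJ)/def2-SVP. The reaction energy of this step is -49.1 kcal/mol at M06-2X/def2-TZVP, -46.2 kcal/mol at ωB97M-V/def2-TZVP: a shift of +2.9 kcal/mol. For this class (367 counted steps), shifts run from +2.4 kcal/mol to +3.2 kcal/mol in eight cases of ten, with a median of +2.7 kcal/mol; among those counted, this step lies inside that span. For a further step of this class, its reaction energy at M06-2X/def2-TZVP plus 2.7 kcal/mol stands for the one at ωB97M-V/def2-TZVP, with a margin of 0.5 kcal/mol (how far the span above reaches from its median); it is the shift's spread that the margin measures: how near either level comes to the true value is another matter. For this step the rule yields -49.1 kcal/mol plus 2.7 kcal/mol, that is -46.4 kcal/mol, where ωB97M-V/def2-TZVP gives -46.2 kcal/mol, a gap of 0.2 kcal/mol, inside the margin.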